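Consider `C=[C:8]=[O:11].C=[C:12]1O[N:6]1C>>C=[C:8]1[O:11][C:12](=C)O[N:6]1C`, the first reaction of this discussion, and beside it `C[CH:4]=O.[H]/[N:9]=[NH+:13]\[NH-:1]>>C[C:4](=O)[NH:1][NH:13][NH2:9]`, the second reaction. Each drawing deserves a reading of its own, atom by atom, and the account takes them in that order.

Ketene, `C=[C:8]=[O:11]`, enters the first reaction. Its central carbon, C8, carries a double bond to O11 on one side and a double bond to a methylene group on the other. Its partner, `C=[C:12]1O[N:6]1C`, is a three-membered ring built from C12, an oxygen atom and N6. Outside that ring, C12 bears a methylene group through a double bond, and N6 bears a methyl group. Every hydrogen in this drawing sits on those methylene and methyl groups, on carbon atoms that carry no label.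

The changes are read off the labels. N6-C8 forms, and C12-O11 forms. N6-C12 breaks, which opens the three-membered ring at its carbon-nitrogen edge, and C8-O11 drops to a single bond. The ring oxygen stays bonded to both N6 and C12. What stands at the end is a ring of five atoms that did not exist at the start: C8, O11, C12, the ring oxygen and N6, in that sequence around the ring. The methylene groups survive on C8 and on C12, and the methyl group stays on N6. The carbonyl of ketene has become a ring ether oxygen, O11, flanked by C8 and C12. At the saddle point the reacting atoms N6, C8, O11 and C12 form a ring of four atoms.

The level is ωB97M-V/def2-TZVP on geometries from B3LYP-D3(BJ)/def2-SVP in the gas phase throughout; each barrier is counted from the separated molecules. Temperature 298.15 K; zero-point and thermal terms from a frequency calculation at B3LYP-D3(BJ)/def2-SVP. For the first reaction, in kcal/mol: 35.0 in electronic energy, 37.3 with zero-point energy, 36.1 as an enthalpy, 49.4 as a free energy (harmonic, 1 atm), 47.5 as a free energy (low modes after Grimme, 1 M).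

Acetaldehyde, `C[CH:4]=O`, enters the second reaction with a methyl group, a carbonyl oxygen and H4 on C4. Its partner, `[H]/[N:9]=[NH+:13]\[NH-:1]`, is an open chain of three nitrogen atoms, N9, N13 and N1, each with one hydrogen of its own. N9 and N13 share a double bond, N13 carries a formal positive charge, and N1 carries a formal negative charge.

The labels again give the changes. N1-C4 forms, joining the negatively charged end of the chain to the carbonyl carbon. C4-H4 breaks and N9-H4 forms, which moves H4 from carbon to the nitrogen at the opposite end of the chain. N13-N9 drops to a single bond. In the drawn product C4 keeps its methyl group and its carbonyl oxygen and carries the nitrogen chain through N1, N9 bears two hydrogens, and no formal charge remains. The reacting atoms C4, H4, N9, N13 and N1 form a ring of five atoms at the saddle point.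

The barrier of the second reaction, kind by kind, in kcal/mol: 35.1 (electronic energy), 34.7 (with zero-point energy), 33.9 (enthalpy), 45.9 (free energy, harmonic, 1 atm), 44.0 (free energy, low modes after Grimme, 1 M). Moving the standard state from 1 atm to 1 M lowers both free-energy barriers by 1.9 kcal/mol at 298.15 K (RT ln 24.46): in each reaction two molecules become one saddle point. What is left of the last step once the standard state is set aside, about 0.0 in the first reaction and about +0.1 kcal/mol in the second, is the low modes' treatment after Grimme.

Read against each other, the drawings share a motif: in each, a nitrogen ends bonded to a carbon that entered with a double bond to oxygen, and in each, two bonds form and one breaks. They part at the bond that breaks, a carbon-nitrogen bond of the three-membered ring in the first reaction and a carbon-hydrogen bond in the second. The first reaction ends in a ring and the second in an open chain, and formal charges appear in the second drawing alone. All the hydrogens of the first drawing stay on the carbons where they began, whereas one hydrogen of the second drawing changes its atom. Side by side, in the second reaction a hydrogen is among the atoms whose bonds form or break, in the first reaction none is; both start from two molecules and end as one; the two are paired because their electronic barriers lie within 5.0 kcal/mol, their heavy atoms within three, they share no molecule and are not of one class. The two barriers, within 1.0 kcal/mol of each other in electronic energy, lie 3.5 kcal/mol apart in free energy (low modes after Grimme, 1 M), the first reaction's the higher. Zero-point energy changes the first reaction's barrier less the second's by +2.7, the step to enthalpy by -0.4, the step to free energy by +1.3 and the last step by 0.0 kcal/mol: +3.6 kcal/mol in all, from -0.1 kcal/mol in electronic energy to +3.5 kcal/mol in free energy (low modes after Grimme, 1 M); a plus raises the first reaction's barrier against the second's. No other step moves the gap as far as zero-point energy does; in 57 of every 100 pairs of this kind (a hydrogen at the changing bonds in one reaction alone; both from two molecules to one) chosen as this one is, computed alike, in which one step leads at all, the same step leads. With zero-point energy the second reaction's barrier changes by -0.4 and the first reaction's by +2.3 kcal/mol: the lower step is the second reaction's.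

C4-H4 sits on the carbonyl carbon of acetaldehyde in the second reaction as drawn, next to the methyl group and the carbonyl oxygen. Before anything changes the first reaction has seven bonds to hydrogen as drawn, the second seven. The first reaction has seven modes above 2,500 cm-1 in the two separate molecules and seven at the saddle point; the second has seven and six; in both the first count equals the number of bonds to hydrogen atoms; C4-H4, the one bond to hydrogen that breaks in the second reaction, stands beside one such mode that is missing at its saddle point; the first reaction has no bond to hydrogen that breaks and keeps every such mode. Of the two zero-point steps the modes above 2,500 cm-1 give +0.1 in the first reaction and -3.9 kcal/mol in the second, the lower in the second reaction; all other modes together give +2.2 in the first and +3.5 kcal/mol in the second. What the modes above 2,500 cm-1 take in the second reaction, all other modes together about give back. As in 67 of 100 pairs of this kind, the reaction with a hydrogen among the atoms whose bonds form or break has the lower zero-point step; this share is counted over all pairs of the kind, and asks only which zero-point step is the lower.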